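Take the step as drawn: `COC(=O)[N:4]=[N+:2]=[N-:3].C[C:9]#[C:6]c1ccccn1>>COC(=O)[n:4]1[n:2][n:3][c:9](C)[c:6]1-c1ccccn1`. Start with what sits on the reacting atoms. The azide nitrogen N4 carries the ester group, N3 is the terminal nitrogen, and N2 stands between them. On the alkyne, C6 bears the pyridine ring, attached through the carbon next to the ring nitrogen, and C9 bears a methyl group. What has to happen? Two bonds form, N4-C6 and N3-C9. The new ring in the product has five atoms, three nitrogens and two carbons.

The step drawn here, read from left to right, is a 1,3-dipolar cycloaddition of an azide to an alkyne.

So how high is the barrier of this step? And when you say "the barrier", which energy do you mean, and counted from where? Let us settle the ground rules. In what comes next, unless something else is named, barriers are counted from the separated molecules and given in electronic energy, in the gas phase, at ωB97M-V/def2-TZVP//B3LYP-D3(BJ)/def2-SVP. The calculation gives this step a barrier of 21.4 kcal/mol at ωB97M-V/def2-TZVP//B3LYP-D3(BJ)/def2-SVP in the gas phase, in electronic energy, above the separated molecules.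

Now walk through the kinds of energy, one at a time. What happens once the vibrations enter? With zero-point energy you read a barrier of 21.8 kcal/mol at ωB97M-V/def2-TZVP//B3LYP-D3(BJ)/def2-SVP in the gas phase, in electronic energy with zero-point energy, above the separated molecules.

The enthalpy of activation is the heat needed, at constant pressure, to take the starting molecules to the transition state. For this step you find a barrier of 21.6 kcal/mol at ωB97M-V/def2-TZVP//B3LYP-D3(BJ)/def2-SVP in the gas phase, in enthalpy, above the separated molecules. The barrier, counted from the separated molecules, moves by 0.2 kcal/mol when enthalpy takes the place of electronic energy at B3LYP-D3(BJ)/def2-SVP in the gas phase: the two values count as about the same.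

And free energy? Here the step shows a barrier of 34.1 kcal/mol at ωB97M-V/def2-TZVP//B3LYP-D3(BJ)/def2-SVP in the gas phase, in free energy (harmonic, 1 atm), above the separated molecules. The barrier, counted from the separated molecules, rises by 12.7 kcal/mol when free energy (harmonic, 1 atm) takes the place of electronic energy at B3LYP-D3(BJ)/def2-SVP in the gas phase. What about the low modes? Treated that way, they give a barrier of 35.4 kcal/mol at ωB97M-V/def2-TZVP//B3LYP-D3(BJ)/def2-SVP in the gas phase, in free energy (low modes after Grimme, 1 atm), above the separated molecules. Now change the standard state. The harmonic treatment then shows a barrier of 32.2 kcal/mol at ωB97M-V/def2-TZVP//B3LYP-D3(BJ)/def2-SVP in the gas phase, in free energy (harmonic, 1 M), above the separated molecules. The treatment of the low modes gives you a barrier of 33.5 kcal/mol at ωB97M-V/def2-TZVP//B3LYP-D3(BJ)/def2-SVP in the gas phase, in free energy (low modes after Grimme, 1 M), above the separated molecules.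

That leaves the second question: where does the count start? The two molecules can form a complex, and that complex is a zero of its own. Counted from the complex of the two partners the barrier in electronic energy at B3LYP-D3(BJ)/def2-SVP in the gas phase is 10.2 kcal/mol higher than counted from the separated molecules. The depth of the complex is no sharp number here: in a double-zeta basis close partners borrow each other's basis functions, and that lowers both the complex and the transition state by a few kcal/mol against the separated molecules. Now go back to the energies we began with. How high is the climb out of the complex? You get a barrier of 28.4 kcal/mol at ωB97M-V/def2-TZVP//B3LYP-D3(BJ)/def2-SVP in the gas phase, in electronic energy, above the complex of the two partners. In free energy, the same saddle point stands at a barrier of 29.9 kcal/mol at ωB97M-V/def2-TZVP//B3LYP-D3(BJ)/def2-SVP in the gas phase, in free energy (harmonic, 1 M), above the complex of the two partners.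

Where does the step lead? The path ends with a -56.6 kcal/mol reaction energy at ωB97M-V/def2-TZVP//B3LYP-D3(BJ)/def2-SVP in the gas phase, in electronic energy, between the minima at the two ends of the path. The geometry method shows a -54.6 kcal/mol reaction energy at B3LYP-D3(BJ)/def2-SVP in the gas phase, in electronic energy, between the minima at the two ends of the path.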